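The reactant end of the path, before any bond has started to change, holds two partners that share no bond. The reaction as drawn is `[CH:8]#[N+:9][NH-:4].N#CC1=CC(=O)[CH:3]=[CH:6]C1=O>>N#CC1=CC(=O)[C@H:3]2[NH:4][N:9]=[CH:8][C@H:6]2C1=O`. As drawn, from left to right, this step is a 1,3-dipolar cycloaddition of a nitrile imine to an alkene.

The nitrile imine `[CH:8]#[N+:9][NH-:4]` is a chain of three heavy atoms. C8 is a terminal carbon carrying one hydrogen and joined by a triple bond to N9. N9 bears a formal positive charge and is joined by a single bond to N4. N4 bears a formal negative charge and carries one hydrogen. Hydrogen is the sole substituent at either end of this chain.

The alkene partner `N#CC1=CC(=O)[CH:3]=[CH:6]C1=O` is a quinone: a six-membered ring of carbon atoms with two carbonyl groups facing each other across the ring, and two carbon-carbon double bonds. The reacting double bond is C6-C3. Each of its carbons carries one hydrogen and is bonded to a carbonyl carbon. The carbonyl carbon on C6 is bonded in turn to the ring carbon that bears the cyano group. That ring carbon is doubly bonded to a ring carbon with one hydrogen, which is bonded to the carbonyl carbon on C3. The cyano group thus stands on neither reacting carbon, and the second ring double bond takes no part in the drawn change.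

Two bonds form: C8-C6 joins the terminal carbon of the chain to one alkene carbon, and N4-C3 joins the terminal nitrogen to the other. C6-C3 drops to a single bond. C8-N9 is drawn triple in the reactant and double in the product, and N9-N4 is drawn single on both sides. The formal charges on N9 and N4 are gone in the product `N#CC1=CC(=O)[C@H:3]2[NH:4][N:9]=[CH:8][C@H:6]2C1=O`. There, C3, N4, N9, C8 and C6 make up a new ring, which shares C6-C3 with the old six-membered ring. Each of C3, C6, C8 and N4 keeps its hydrogen, and C3 and C6 are drawn as stereocentres. The cyano group and both carbonyl groups stand unchanged. At the saddle point, the reacting atoms form a ring of five atoms.

Energies are electronic, at B3LYP-D3(BJ)/def2-SVP in the gas phase, counted from the complex of the two partners; how far a bond has come means the share made of its change in Wiberg bond order between the path's two ends. The barrier comes to 5.6 kcal/mol, the reaction energy to -47.4 kcal/mol. The saddle point in numbers: C8-C6 2.28 Å (bond order 0.26) and N4-C3 2.38 Å (bond order 0.22). On the mean the two forming bonds have come 24% of their way at the saddle point; the 292 steps of its class computed alike show a median of 23%, eight of ten between 19% and 26%: this step lies inside that span. Cut in two at their median reaction energy, -56.1 kcal/mol, these steps part so: the more downhill half has its saddle points at a median of 22%, the other half at 25%: in this class the bonds have come less far at the saddle points of the more downhill steps; this step is of the less downhill half. Three classes computed alike, in the order of their median reaction energies, each with that median and with the median of how far the bonds have come at its saddle points: this step's class, 292 steps: -56.1 kcal/mol, 23%; a 1,3-dipolar cycloaddition of a nitrile sulfide to a carbonyl group, 66 steps: -23.5 kcal/mol, 32%; a [2+2] cycloreversion of a beta-lactone to a ketene and a carbonyl compound, 167 steps: +25.3 kcal/mol, 62%. Within 4 points of the median of this step's class: there lie eight of ten or more of its steps, and so much a next step of the class has to allow for; less far the more downhill that next step is. At the more reliable ωB97M-V/def2-TZVP the median reaction energy for the 1,3-dipolar cycloaddition of a nitrile sulfide to a carbonyl group would be about -36 kcal/mol in place of -23.5 kcal/mol.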